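The question is which bonds have to be made and broken in `CC(=O)[C:7]#[N+:6][O-:9].COC[C:4](C(F)F)=[O:3]>>COC[C@:4]1(C(F)F)[O:9][N:6]=[C:7](C(C)=O)[O:3]1`, and how high the barrier of this step is. As drawn, from left to right, this step is a 1,3-dipolar cycloaddition of a nitrile oxide to a carbonyl group. Two bonds form, C7-O3 and O9-C4. The drawing shows no bond that breaks. C7-N6 is a triple bond in the nitrile oxide and a double bond in the product. O3-C4, the carbonyl bond of the ketone, drops to a single bond. N6-O9 is drawn as a single bond on both sides, and in the nitrile oxide N6 carries a formal positive charge and O9 a formal negative charge.

The nitrile oxide is a chain of three atoms, C7, N6 and O9. Its carbon end, C7, bears an acetyl group, and the carbonyl of that acetyl group stays as drawn throughout. Its oxygen end, O9, is bonded to N6 alone. The second molecule is a ketone whose carbonyl carbon, C4, bears a methoxymethyl group and a difluoromethyl group, with O3 as the carbonyl oxygen. Neither of these two groups holds a bond that changes. The carbon end of the nitrile oxide meets the oxygen of the ketone, and its oxygen end meets the carbon of the ketone. The nitrile oxide brings three atoms to this connection and the ketone brings two.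

New in the product is a five-membered ring of C4, O9, N6, C7 and O3, with no formal charges. C4 now bears both ring oxygens beside its two side groups and is a stereocentre, drawn as one enantiomer. At the saddle point the reacting atoms form a ring of five atoms.

On geometries from B3LYP-D3(BJ)/def2-SVP throughout: electronic energies in the gas phase, with barriers from the separated molecules. The barrier of this step: 12.6 kcal/mol at M06-2X/def2-TZVP; 9.0 kcal/mol at ωB97M-V/def2-TZVP; the move, -3.6 kcal/mol. That move has a median of -3.3 kcal/mol in its class (42 steps computed alike) and runs from -3.6 kcal/mol to -2.8 kcal/mol in eight of ten: this step lies at the lower edge of that span. For a next step of this class computed alike: add the class's median to the barrier at M06-2X/def2-TZVP and allow for 0.5 kcal/mol: in eight of ten or more of these steps the sum lay that near the barrier at ωB97M-V/def2-TZVP. On this step itself 12.6 kcal/mol with the median added gives 9.3 kcal/mol, 0.3 kcal/mol from the 9.0 kcal/mol at ωB97M-V/def2-TZVP: within that allowance; taken as it is, the barrier at M06-2X/def2-TZVP misses that at ωB97M-V/def2-TZVP by 3.6 kcal/mol; this step is one of the 42 steps counted.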